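`CC[C:1]#[N+:6][CH2-:5].COC(OC)[C:7]#[C:4]C`

The forecaster thought of C5 as the electron-rich end of the dipole on seeing this drawing on our board: `CC[C:1]#[N+:6][CH2-:5].COC(OC)[C:7]#[C:4]C>>CC[C:1]1=[N:6][CH2:5][C:7](C(OC)OC)=[C:4]1C`. Let us read the drawing slowly, with that thought beside us. The step drawn here, read from left to right, is a 1,3-dipolar cycloaddition of a nitrile ylide to an alkyne. Partner A is `[CH2-:5][N+:6]#[C:1]CC`, which bears C1, C5 and N6, and partner B is `C[C:4]#[C:7]C(OC)OC`, which bears C4 and C7. In partner A, C1 carries the ethyl group and is joined to N6, and N6 is joined to C5, the methylene end. In partner B, C7 carries the dimethoxymethyl group, C4 carries the methyl group, and the two are joined by the triple bond. Two bonds form, C1-C4 and C5-C7, and we can trace the new ring with a finger from C1 through N6, C5, C7 and C4 back to C1. The product as drawn holds a five-membered ring.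

What does somebody with only these structures make of all this? The forecaster reasoned that the two oxygens of the dimethoxymethyl group would pull electron density from C7. It concluded that C7 should be the better acceptor site, which is probably mistaken, since such a group usually makes the far carbon, C4, the better acceptor. The forecaster thought of the methyl group on C4 as a weak donor. In the forecaster's view, those two effects should pair C5 with C7 and C1 with C4. From that pairing the forecaster expected C5-C7 to be the shorter of the two forming bonds at the transition state. It expected C1-C4 to be the longer one. The ethyl group on C1 was thought to add a little to that difference.

Then the height of the pass. The forecaster reasoned that partner A should be very reactive and that partner B should be only mildly activated. It reasoned that the methyl group on C4 would cost some height and that the dimethoxymethyl group would give some back. The forecaster inferred a figure for the barrier from these considerations. It pictured both forming bonds at the transition state as distant from their lengths in the ring. The forecaster expected both partners to be only slightly distorted there. It concluded that the transition state should come early on the path.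

Now we let the calculation speak, and we start with the height of the pass. Before we quote any height, we agree on terms: the level is PBE0-D3(BJ)/def2-TZVP//B3LYP-D3(BJ)/def2-SVP in the gas phase, the energies are given in electronic energy and a barrier is counted from the separated molecules, unless something else is named. With the saddle point and the minima on both sides kept as optimised at B3LYP-D3(BJ)/def2-SVP, the barrier in electronic energy above the separated molecules in the gas phase comes to 2.9 kcal/mol at B3LYP-D3(BJ)/def2-SVP, 5.4 kcal/mol at M06-2X/6-311+G(d,p), 3.3 kcal/mol at M06-2X/6-31G(d), 6.4 kcal/mol at ωB97X-D/6-311+G(d,p) and 4.3 kcal/mol at PBE0-D3(BJ)/def2-TZVP. On that last figure, the blind forecast of 9.0 kcal/mol for the barrier in electronic energy above the separated molecules at PBE0-D3(BJ)/def2-TZVP//B3LYP-D3(BJ)/def2-SVP in the gas phase was 4.7 kcal/mol too high. For the whole step we have a reaction energy of -101.1 kcal/mol at PBE0-D3(BJ)/def2-TZVP//B3LYP-D3(BJ)/def2-SVP in the gas phase, in electronic energy, between the separate, relaxed molecules of the two sides.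

Next we take a ruler to the saddle point itself. The optimised structure has a C1-C4 distance of 2.48 Å at the transition state. The forecast of 2.60 Å for C1-C4 was 0.12 Å too long, which counts as a hit. Across the other gap the structure has a C5-C7 distance of 2.51 Å. The forecast of 2.25 Å for C5-C7 was 0.26 Å too short. The ruler goes next to the ring, with a C1-C4 distance of 1.49 Å at the product end of the path and a C5-C7 distance of 1.51 Å.

What about the frontier orbitals of the separate partners? The gap from the HOMO of partner B to the LUMO of partner A at B3LYP-D3(BJ)/def2-SVP, 7.0 eV, is larger than the gap from the HOMO of partner A to the LUMO of partner B at B3LYP-D3(BJ)/def2-SVP, 6.2 eV. The bond orders are of Wiberg's kind, in the IAO basis and the charges are IAO charges, at B3LYP-D3(BJ)/def2-SVP. Which way does charge run between the partners on the way up? Partner A has given up 0.12 e of charge at the transition state, and partner B has taken up 0.12 e of charge at the transition state.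

Now the bonds, one by one. The two forming bonds carry a bond order of 0.19 for C1-C4 at the transition state and a bond order of 0.18 for C5-C7. Among the bonds already present we find a bond order of 2.58 for C4-C7 and a bond order of 1.48 for C5-N6. How far along the way are the forming bonds? On average the two forming bonds stand at 18% of their change in bond order. The blind forecast that the transition state would be early holds: the transition state is early.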